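`F[C:7]1=[CH:10][CH2:6][CH:4]=[CH:9][CH2:5]1`

What does trading the fluoro group on C7 for a 2-fluorophenyl group do to the barrier for taking two hydrogens off the ring as dihydrogen?

The fluoro member starts from `FC1=CCC=CC1`, the 2-fluorophenyl member from `Fc1ccccc1C1=CCC=CC1`. With labels, the fluoro step is `F[C:7]1=[CH:10][CH2:6][CH:4]=[CH:9][CH2:5]1>>F[c:7]1[cH:10][cH:6][cH:4][cH:9][cH:5]1.[H][H]`, and the labels mean the same in both members. Both rings carry the double bonds C10-C7 and C9-C4, with C5 and C6 as the two methylene carbons between them. C5-H5 and H6-C6 break, and H6-H5 forms.

Now the change itself. The fluoro group puts a fluorine straight onto C7. The 2-fluorophenyl group puts a ring carbon onto C7, and its fluorine stands on the neighbouring carbon of that second ring. C7 neither gains nor loses a neighbour in this step. It is bonded to C5, the carbon giving up H5, and it is two bonds from C6 by way of C10.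

Open questions: how much does the barrier move? Does C5-H5, the bond beside the group, break out of step with H6-C6 in either member? Does the charge on C5 respond? Where does the step end?

For the energies, the level is ωB97M-V/def2-TZVP//B3LYP-D3(BJ)/def2-SVP in the gas phase and the energies are given in electronic energy, unless something else is named; a barrier is counted from the reactant at its lowest located minimum. In the calculation, from the fluoro member to the 2-fluorophenyl member the barrier in electronic energy above the reactant at its lowest located minimum at ωB97M-V/def2-TZVP//B3LYP-D3(BJ)/def2-SVP in the gas phase goes down by 4.1 kcal/mol, from 53.7 kcal/mol to 49.6 kcal/mol.

On to the saddle points, where by bond order is meant the Wiberg bond order in the IAO basis, by charge the IAO charge, at B3LYP-D3(BJ)/def2-SVP. Placed along the path, the transition state is central in both members.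

Start at C5, the carbon beside the group, and compare its breaking bond with the one on C6. In the computed structures, at the transition state of the fluoro member, C5-H5 and H6-C6 are about equally far along, and H6-C6 and C5-H5 are about equally far along at the transition state of the 2-fluorophenyl member.

Then H6-H5, the new bond, and the atoms around it, one member beside the other. Set side by side, the two members are about the same in the share of its change in bond order that H6-H5 has made, the share of its change in bond order that H6-C6 has made, the share of its change in bond order that C5-H5 has made, the charge on H6, the charge on C6 and the charge on H5, all at the transition state.

C5 is missing from that list, and it is the reacting carbon bonded to C7. Here the charge on C5 at the transition state of the fluoro member, -0.19 e, is more negative than that at the transition state of the 2-fluorophenyl member, -0.15 e.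

Now the end of the step, with the products apart. The reaction energy in electronic energy between the separate, relaxed molecules of the two sides at ωB97M-V/def2-TZVP//B3LYP-D3(BJ)/def2-SVP in the gas phase for the fluoro member, 2.4 kcal/mol, is higher than that for the 2-fluorophenyl member, 1.2 kcal/mol.

One last look: the same pair of barriers from the method that made the geometries. The barrier in electronic energy above the reactant at its lowest located minimum at B3LYP-D3(BJ)/def2-SVP in the gas phase for the fluoro member, 50.2 kcal/mol, is higher than that for the 2-fluorophenyl member, 45.9 kcal/mol.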